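What does the step `[CH:2]#[N+:6][CH2-:4].C1COC([C:8]#[CH:7])O1>>C1COC([C:8]2=[CH:7][CH2:4][N:6]=[CH:2]2)O1` do at its reacting atoms, and where does its barrier stand among the steps of its class? In `[CH:2]#[N+:6][CH2-:4]`, C2 bears one hydrogen and is triply bonded to N6, which carries the positive formal charge, while C4 is a methylene end with the negative formal charge. In `[CH:7]#[C:8]C1OCCO1`, the terminal carbon C7 bears one hydrogen, and C8 bears a five-membered ring with two oxygens, attached through the ring carbon that lies between those oxygens. The step drawn here, read from left to right, is a 1,3-dipolar cycloaddition of a nitrile ylide to an alkyne. Two bonds form: C2-C8 joins the ylide's carbon end to the substituted alkyne carbon, and C4-C7 joins its methylene end to the terminal alkyne carbon. C8-C7, triple in the alkyne, is a double bond in the product. The product `[CH:2]1=[N:6][CH2:4][CH:7]=[C:8]1C1OCCO1` holds a new five-membered ring of C2, C8, C7, C4 and N6, and it is neutral at N6 and C4. In that ring, C2 bears its hydrogen and a double bond to N6, and C4 is a methylene between N6 and C7. Barriers from the complex of the two partners, in electronic energy, in the gas phase, on geometries optimised at B3LYP-D3(BJ)/def2-SVP. At B3LYP/def2-SVP this step's barrier is 10.6 kcal/mol, at B3LYP-D3(BJ)/def2-SVP 8.7 kcal/mol: a move by -1.9 kcal/mol. In its class 61 steps are computed alike, median move -1.7 kcal/mol; eight of ten are found in the span from -2.8 kcal/mol to +0.2 kcal/mol: this step lies inside that span. The class's median move, -1.7 kcal/mol, is smaller than the allowance, so it is the allowance that counts; for a next step computed alike, put the B3LYP-D3(BJ)/def2-SVP barrier at the B3LYP/def2-SVP barrier plus the class's median, allowance 1.9 kcal/mol: of the steps counted, eight of ten or more bear that out. With nothing added this step's barriers at B3LYP/def2-SVP and at B3LYP-D3(BJ)/def2-SVP lie 1.9 kcal/mol apart; the sum with the median, 8.9 kcal/mol, is 0.2 kcal/mol off, within the allowance. This step is one of the 61 steps counted.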